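Take a look at the reaction as drawn, `C[S@@+:2]([CH2-:6])[CH2:7][CH2:4]c1ncco1>>C[S:2][CH3:6].c1coc([CH:4]=[CH2:7])n1`, and begin with the groups at the reacting atoms. S2 carries a formal positive charge and bears three carbons: an unlabelled methyl group, C6 and C7. C6 is a methylene carbon with a formal negative charge. C7 is a neutral methylene carbon, and it is bonded to C4. And C4? It holds H4, one further hydrogen and an oxazole ring, attached through the ring carbon that stands between nitrogen and oxygen. The step drawn here, read from left to right, is an alpha',beta elimination of a free sulfonium ylide over five centres, the ylide carbon taking the beta hydrogen, giving an alkene and a sulfide. Which bonds change? H4 passes from C4 to C6: H4-C4 breaks and H4-C6 forms. C7-S2 breaks as well, and C4-C7 rises to a double bond. What do you have on the right? C6, now carrying the former H4, is a methyl group on S2, and with the unlabelled methyl group that makes dimethyl sulfide, a neutral molecule. The other product is the oxazole ring with a vinyl group on that same ring carbon, C4 being the inner alkene carbon and C7 its terminal methylene. Nothing was optimised in a solvent model: the gas-phase geometries are kept, and the energy in such a model is computed on them as they are; the level is B3LYP-D3(BJ)/def2-SVP throughout, and the kind of energy is electronic; as its zero a barrier has the reactant at its lowest located minimum. The barrier of this step is 4.6 kcal/mol in the gas phase, 6.0 kcal/mol in a conductor-like polarizable continuum model of acetonitrile, and the shift is +1.4 kcal/mol. In the class as counted, 62 steps, this change of medium moves the barrier by +1.2 kcal/mol in the median; +0.3 kcal/mol to +2.2 kcal/mol covers eight of ten steps; this step belongs to those counted and lies within that span. When a further step of the class is taken up, add 1.2 kcal/mol to the value in the gas phase, and the result estimates that step's barrier in the conductor-like model of acetonitrile; the margin that goes with the estimate is 1.0 kcal/mol (so far does the span reach from its median); that margin is on the change of medium alone; more than half of the median shift is margin here (1.0 kcal/mol of 1.2 kcal/mol): the direction carries to a further step, the size much less so. For the step at hand, 4.6 kcal/mol plus 1.2 kcal/mol gives 5.8 kcal/mol; computed in the conductor-like model of acetonitrile, the barrier is 6.0 kcal/mol, a distance of 0.2 kcal/mol, inside the margin; without the 1.2 kcal/mol of the rule the gap is 1.4 kcal/mol.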